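`Clc1ccccc1-c1ccc(N2CC[C:4](=[O:1])CC2)nn1.[FeH2:7]<-1<-2(<-[P:2](C)(C)CC[NH:6]2CC[P]1(C)C)<-[C-]#[O+]`

A: Hydrides H7a and H7b sit on Fe7, together with P2 and N6, and here is the step to read: `Clc1ccccc1-c1ccc(N2CC[C:4](=[O:1])CC2)nn1.[FeH2:7]<-1<-2(<-[P:2](C)(C)CC[NH:6]2CC[P]1(C)C)<-[C-]#[O+]>>[FeH+:7]<-1<-2(<-[NH:6](CC[P:2]2(C)C)CC[P]1(C)C)<-[C-]#[O+].Clc1ccccc1-c1ccc(N2CC[CH:4]([O-:1])CC2)nn1`

B: The step is the shift of a hydride from a pincer complex of iron to a carbonyl group, as far as the ion pair.

A: Before we walk through it, what stands behind the figures?

B: The energies and structures come from OrbMol v2, which is a neural network potential.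

A: Now the drawing, starting at the metal. What else does Fe7 hold?

B: At the start Fe7 bears carbon monoxide and an amine pincer with two dimethylphosphino arms. An arrow in the drawing is a bond whose two electrons come from the ligand.

A: And the organic partner?

B: It is a piperidine ring with O1 on C4 as its ketone. The ring nitrogen carries a pyridazine, and that pyridazine carries a chlorophenyl group.

A: Which atoms move?

B: As the drawing has it, C4-H7b forms while Fe7-H7b breaks.

A: What happens to H6 on N6?

B: H6 stays on N6, and at the end it holds O1 in an ion pair, and its own move was not followed.

A: The drawing leaves some questions open. How do the drawn molecules lie at the start?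

B: At the start the two molecules form a single complex.

A: What spin state does the complex have?

B: The complex was taken as a singlet throughout.

A: Where is H7b at the end?

B: At the end H7b still bridges to Fe7, although the drawing gives no bond.

A: What distances do we have in the starting form and the final form?

B: No bond lengths are given for the start and the end, as too few were checked.

A: And between them?

B: At the top of the barrier C4-H7b reads 1.63 Å, and at the top of the barrier Fe7-H7b comes to 1.64 Å. O1···H6 comes to 1.83 Å at the top of the barrier, and at the top of the barrier N6-H6 measures 1.03 Å. O1-C4 is 1.25 Å at the top of the barrier, and Fe7-H7a is 1.54 Å at the top of the barrier. Fe7-N6 is 2.06 Å at the top of the barrier, and Fe7-P2 reads 2.20 Å at the top of the barrier.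

A: What about the energies?

B: OrbMol v2 aims to copy ωB97M-V/def2-TZVPD, and a small network taught at that level on like steps corrected the electronic energies.

A: Where does the count start?

B: Numbers mean gas-phase electronic energy, counted from the starting form. The step crosses a barrier that comes to 6.9 kcal/mol. The barrier starts from one arrangement and conformer of the partners, and a lower one may exist.

A: And where does it finish?

B: The step ends 3.9 kcal/mol above its start. The electronic energies include no zero-point energy, while a hydrogen moves in this step.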